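The question is what number the barrier of this step has and how far that number moves between levels of theory.

In `C/[CH:8]=[CH:9]/[CH:5]=[CH2:1]` a methyl group sits on C8, while C1 is a bare methylene end. In `CO/[CH:6]=[CH:3]/C=O` a methoxy group sits on C6 and a formyl group sits on C3. The product as drawn is `CO[C@@H:6]1[CH2:1][CH:5]=[CH:9][C@H:8](C)[C@H:3]1C=O`, with a ring of six carbon atoms. Two bonds form, C1-C6 and C8-C3. C5-C9 rises to a double bond, and C1-C5, C9-C8 and C6-C3 each drop to a single bond. As drawn, from left to right, this step is a Diels-Alder reaction.

The forecaster reasoned that the aldehyde group on C3 would activate the C6-C3 double bond. It reasoned that the methoxy group on C6 would partly cancel that activation and that its conjugation in the separated molecule would be lost in the product. Both effects should raise the barrier above that of a plain unsaturated aldehyde reacting with a simple diene. The forecaster reasoned that turning two pi bonds into two sigma bonds should make the step strongly downhill. It expected the lost conjugation and the contacts in the new ring to trim that gain.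

The number itself needs a definition first. Unless something else is named, an energy here is an electronic energy at ωB97M-V/def2-TZVP on geometries from B3LYP-D3(BJ)/def2-SVP in the gas phase and a barrier is counted from the separated molecules. The saddle point is exo, with formyl as the reference group, and s-cis, and its reacting atoms form a ring of six atoms. For this structure the calculation gives a 24.6 kcal/mol barrier at ωB97M-V/def2-TZVP//B3LYP-D3(BJ)/def2-SVP in the gas phase, in electronic energy, above the separated molecules. The blind forecast of 23.0 kcal/mol for the barrier in electronic energy above the separated molecules at ωB97M-V/def2-TZVP//B3LYP-D3(BJ)/def2-SVP in the gas phase lies 1.6 kcal/mol under the calculated value and counts as a hit.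

The same structures can then be taken through other levels of theory. Keeping the structures of the saddle point and of the minima on both sides as B3LYP-D3(BJ)/def2-SVP gave them, the barrier in electronic energy above the separated molecules in the gas phase is 17.8 kcal/mol at B3LYP-D3(BJ)/def2-SVP, 21.7 kcal/mol at M06-2X/6-311+G(d,p), 18.9 kcal/mol at PBE0-D3(BJ)/def2-TZVP, 20.7 kcal/mol at ωB97X-D/def2-SVP and 24.6 kcal/mol at ωB97M-V/def2-TZVP. Each shift below starts from the level that produced the geometries. First, going from B3LYP-D3(BJ)/def2-SVP to PBE0-D3(BJ)/def2-TZVP//B3LYP-D3(BJ)/def2-SVP, in electronic energy in the gas phase, raises the barrier, counted from the separated molecules, by 1.1 kcal/mol. Next, going from B3LYP-D3(BJ)/def2-SVP to ωB97X-D/def2-SVP//B3LYP-D3(BJ)/def2-SVP, in electronic energy in the gas phase, raises the barrier, counted from the separated molecules, by 2.9 kcal/mol. Finally, going from B3LYP-D3(BJ)/def2-SVP to M06-2X/6-311+G(d,p)//B3LYP-D3(BJ)/def2-SVP, in electronic energy in the gas phase, raises the barrier, counted from the separated molecules, by 3.9 kcal/mol.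

What remains is where the step leads. The path has a reaction energy of -28.5 kcal/mol at ωB97M-V/def2-TZVP//B3LYP-D3(BJ)/def2-SVP in the gas phase, in electronic energy, between the minima at the two ends of the path. The geometry level gives a reaction energy of -23.0 kcal/mol at B3LYP-D3(BJ)/def2-SVP in the gas phase, in electronic energy, between the minima at the two ends of the path. The separated species give a reaction energy of -36.3 kcal/mol at ωB97M-V/def2-TZVP//B3LYP-D3(BJ)/def2-SVP in the gas phase, in electronic energy, between the separate, relaxed molecules of the two sides. The blind forecast of -30.0 kcal/mol for the reaction energy in electronic energy between the separate, relaxed molecules of the two sides at ωB97M-V/def2-TZVP//B3LYP-D3(BJ)/def2-SVP in the gas phase lies 6.3 kcal/mol over the calculated value.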